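The question is how high the barrier for the loss of carbon monoxide from `[O:9]=[C:3]1[C@H:1]2CC[C@@H:5]1[CH:7]=[C:4]2c1ccc(C(F)(F)F)cc1` stands, and how far that number differs from level to level.

Two bonds have to break, C5-C3 and C1-C3, and both tie the carbonyl carbon C3 to the six-membered ring. C3 leaves as carbon monoxide, and C3-O9 rises to a triple bond. Nothing new is joined: what is made is bond order in bonds already present. C5-C7 rises to a double bond, C4-C1 rises to a double bond, and C7-C4 drops to a single bond. The ring that remains is the diene `FC(F)(F)c1ccc([C:4]2=[CH:1]CC[CH:5]=[CH:7]2)cc1`, with the trifluoromethylphenyl group still on C4.

The saddle point of this step and the minima on both sides were optimised at B3LYP-D3(BJ)/def2-SVP, and every other level here is a single point on those geometries. Two things stay open. How high does the saddle point stand at each level? And by how much does each barrier differ from that of the geometry's own level?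

The level is B3LYP-D3(BJ)/def2-SVP in the gas phase and the energies are given in electronic energy, unless something else is named; a barrier is counted from the minimum at the reactant end of the path.

Expelling the bridge costs a barrier of 34.6 kcal/mol in electronic energy above the minimum at the reactant end of the path at B3LYP-D3(BJ)/def2-SVP in the gas phase. The single points run one functional after another, one basis set after another. The first of them returns a barrier of 36.3 kcal/mol in electronic energy above the minimum at the reactant end of the path at M06-2X/6-31G(d)//B3LYP-D3(BJ)/def2-SVP in the gas phase. The second basis set of that functional brings a barrier of 35.3 kcal/mol in electronic energy above the minimum at the reactant end of the path at M06-2X/6-311+G(d,p)//B3LYP-D3(BJ)/def2-SVP in the gas phase. The next functional yields a barrier of 38.8 kcal/mol in electronic energy above the minimum at the reactant end of the path at PBE0-D3(BJ)/def2-TZVP//B3LYP-D3(BJ)/def2-SVP in the gas phase. The last functional appears with two basis sets, and its first single point returns a barrier of 42.3 kcal/mol in electronic energy above the minimum at the reactant end of the path at ωB97X-D/def2-SVP//B3LYP-D3(BJ)/def2-SVP in the gas phase. Its second returns a barrier of 39.7 kcal/mol in electronic energy above the minimum at the reactant end of the path at ωB97X-D/def2-TZVP//B3LYP-D3(BJ)/def2-SVP in the gas phase.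

Now the product end of the path. The geometry's own level has a reaction energy in electronic energy between the minima at the two ends of the path at B3LYP-D3(BJ)/def2-SVP in the gas phase that comes to 8.0 kcal/mol. Taken in the same order, the first two single points give a reaction energy in electronic energy between the minima at the two ends of the path at M06-2X/6-31G(d)//B3LYP-D3(BJ)/def2-SVP in the gas phase that comes to 7.4 kcal/mol and a reaction energy in electronic energy between the minima at the two ends of the path at M06-2X/6-311+G(d,p)//B3LYP-D3(BJ)/def2-SVP in the gas phase that comes to 4.2 kcal/mol. The next functional gives a reaction energy in electronic energy between the minima at the two ends of the path at PBE0-D3(BJ)/def2-TZVP//B3LYP-D3(BJ)/def2-SVP in the gas phase that comes to 15.3 kcal/mol. The last one gives a reaction energy in electronic energy between the minima at the two ends of the path at ωB97X-D/def2-SVP//B3LYP-D3(BJ)/def2-SVP in the gas phase that comes to 12.7 kcal/mol and a reaction energy in electronic energy between the minima at the two ends of the path at ωB97X-D/def2-TZVP//B3LYP-D3(BJ)/def2-SVP in the gas phase that comes to 8.3 kcal/mol.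

Now the shifts of the barrier against the geometry's own level, in the same order. For the first single point, going from B3LYP-D3(BJ)/def2-SVP to M06-2X/6-31G(d)//B3LYP-D3(BJ)/def2-SVP, in electronic energy in the gas phase, raises the barrier, counted from the minimum at the reactant end of the path, by 1.7 kcal/mol. For the second, going from B3LYP-D3(BJ)/def2-SVP to M06-2X/6-311+G(d,p)//B3LYP-D3(BJ)/def2-SVP, in electronic energy in the gas phase, moves the barrier, counted from the minimum at the reactant end of the path, by 0.8 kcal/mol, which counts as about the same. With the next functional, going from B3LYP-D3(BJ)/def2-SVP to PBE0-D3(BJ)/def2-TZVP//B3LYP-D3(BJ)/def2-SVP, in electronic energy in the gas phase, raises the barrier, counted from the minimum at the reactant end of the path, by 4.3 kcal/mol. For the first basis set of the last functional, going from B3LYP-D3(BJ)/def2-SVP to ωB97X-D/def2-SVP//B3LYP-D3(BJ)/def2-SVP, in electronic energy in the gas phase, raises the barrier, counted from the minimum at the reactant end of the path, by 7.8 kcal/mol. For its second, going from B3LYP-D3(BJ)/def2-SVP to ωB97X-D/def2-TZVP//B3LYP-D3(BJ)/def2-SVP, in electronic energy in the gas phase, raises the barrier, counted from the minimum at the reactant end of the path, by 5.2 kcal/mol.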